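`C[N+:8]([B-:5](F)(F)[CH2:2][C:7](c1cccc(C#N)c1)=[CH2:1])=[CH2:9]>>C[N:8]([B:5](F)F)[CH2:9][CH2:1][C:7](c1cccc(C#N)c1)=[CH2:2]`

`C[N+:8]([B-:5](F)(F)[CH2:2][C:7](c1ccc(F)cc1)=[CH2:1])=[CH2:9]>>C[N:8]([B:5](F)F)[CH2:9][CH2:1][C:7](c1ccc(F)cc1)=[CH2:2]`

Taken from left to right as drawn, each of the two reactions is a transfer of the allyl group from boron to the imine carbon within the adduct of an allylborane with an imine, over a ring of six, giving an aminoborane.

One group separates the two structures: on C7 the 3-cyanophenyl member carries a 3-cyanophenyl group, and the 4-fluorophenyl member carries a 4-fluorophenyl group. On the left-hand side of each reaction stands one molecule, the adduct. There N8 is joined to B5, carries a methyl group and is double-bonded to the methylene carbon C9. B5 carries two fluorines and is joined to C2, and C2 is joined to C7, which is double-bonded to the methylene end C1. N8 bears the positive formal charge and B5 the negative one. On the right-hand side stands one molecule as well, the aminoborane, with no formal charges. For both members the description of the bonds is the same. The right-hand side has a new bond, C1-C9, and C2-B5 is lost. C7-C2 rises to a double bond. C1-C7 drops to a single bond, and so does N8-C9. The chain on the right-hand side runs from N8 through C9 and C1 to C7, and C2 is now the methylene end. The changed group stands on C7 on both sides, and C7 is itself an atom whose bonds change. The cyano group and the fluorine lie further off on the benzene ring: the cyano group meta to the ring carbon bonded to C7, the fluorine para to it.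

What is compared throughout is the electronic reaction energy in the gas phase; the same structures, those optimised at B3LYP-D3(BJ)/def2-SVP, are used at both levels; both reaction energies are defined alike: the difference between the reactant and the product, each at its lowest located minimum, with the left-hand side subtracted; lower means further towards the negative; at 1.0 kcal/mol or less apart, two reaction energies are too close to call.

For the reaction energy at M06-2X/def2-TZVP the calculation returns -24.0 kcal/mol for the 3-cyanophenyl member and -25.6 kcal/mol for the 4-fluorophenyl member; the 4-fluorophenyl member's reaction energy is the lower of the two, by 1.6 kcal/mol.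

The 3-cyanophenyl member has a reaction energy of -23.8 kcal/mol at ωB97M-V/def2-TZVP, the 4-fluorophenyl member one of -25.3 kcal/mol: a difference of 1.5 kcal/mol, and the 4-fluorophenyl member lies lower.

Subtracting the 3-cyanophenyl member's reaction energy from the 4-fluorophenyl member's gives the energy of a formal exchange: the 4-fluorophenyl member's reaction forwards, the 3-cyanophenyl member's backwards.

From M06-2X/def2-TZVP to ωB97M-V/def2-TZVP, +0.2 kcal/mol is the shift of the 3-cyanophenyl member's reaction energy and +0.3 kcal/mol that of the 4-fluorophenyl member's; the difference was -1.6 kcal/mol and becomes -1.5 kcal/mol: a change of 0.1 kcal/mol.

From 134 reactions of this class 182 pairs were formed and counted: signs aside, the median is 0.3 kcal/mol for a reaction energy's shift and 0.2 kcal/mol for a difference's change, and 0.3 kcal/mol bounds the change in eight pairs out of ten; a lower member can be named at M06-2X/def2-TZVP in 128 pairs: at ωB97M-V/def2-TZVP the same member is lower in 113, the other in none, and the call is too close in 15; this pair was itself counted for the class.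

If a further pair from the class is to be judged, estimate the difference at ωB97M-V/def2-TZVP by the one at M06-2X/def2-TZVP; eight times out of ten the two lie within 0.3 kcal/mol; of the 128 ranked pairs the ranking survives in 113; single reaction energies are shifted more, but less than twice as much: 0.3 kcal/mol against 0.2 kcal/mol in the median; the accuracy of either level is not what these counts test.

This pair's own difference changes by 0.1 kcal/mol between the two settings, within the rule's 0.3 kcal/mol; at M06-2X/def2-TZVP as at ωB97M-V/def2-TZVP, the lower reaction energy belongs to the 4-fluorophenyl member.

How often such an estimate holds was counted on some computed cases of the class; for further cases it may hold less often.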